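`CN[CH:8]([OH:1])[CH2:3]O.[NH:5]=[CH2:6]`

Two bonds have to form, C3-C6 and N5-H1, and two have to break, C3-C8 and H1-O1. The starting pair is `CN[CH:8]([OH:1])[CH2:3]O` and `[CH2:6]=[NH:5]`. In the first molecule, C8 carries the hydroxyl oxygen O1, the methylamino nitrogen and the carbon C3, which bears a hydroxyl group of its own. In the second, C6 and N5 are joined by a double bond. H1 passes from O1 to N5, and C3 passes from C8 to C6. C8-O1 rises to a double bond and C6-N5 drops to a single bond. The products are `CNC=O` and `NCCO`.

The saddle point of this step, where the reacting atoms form a ring of six atoms, and the minima on both sides were optimised at B3LYP-D3(BJ)/def2-SVP. Every other level here is a single point on those geometries. A chemist who wants one barrier for this step has some plain questions. How high is it at the level of the geometries? What stands there once the dispersion term is taken away? What stands there with another functional and another basis set? How far apart do these numbers lie?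

The level is B3LYP-D3(BJ)/def2-SVP in the gas phase and the energies are given in electronic energy, unless something else is named; a barrier is counted from the separated molecules. The calculation gives a barrier of 41.7 kcal/mol in electronic energy above the separated molecules at B3LYP-D3(BJ)/def2-SVP in the gas phase. Keep the basis set and take the dispersion term away, and those geometries carry a barrier of 47.8 kcal/mol in electronic energy above the separated molecules at B3LYP/def2-SVP//B3LYP-D3(BJ)/def2-SVP in the gas phase. Change functional and basis set in one move, and the same geometries carry a barrier of 55.6 kcal/mol in electronic energy above the separated molecules at ωB97M-V/def2-TZVP//B3LYP-D3(BJ)/def2-SVP in the gas phase.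

Now the products, in the same sequence. On the optimised minima, the starting entry is a reaction energy of -28.2 kcal/mol in electronic energy between the separate, relaxed molecules of the two sides at B3LYP-D3(BJ)/def2-SVP in the gas phase. With the dispersion term taken away, the entry is a reaction energy of -29.4 kcal/mol in electronic energy between the separate, relaxed molecules of the two sides at B3LYP/def2-SVP//B3LYP-D3(BJ)/def2-SVP in the gas phase. The remaining level, on the same geometries, has a reaction energy of -25.1 kcal/mol in electronic energy between the separate, relaxed molecules of the two sides at ωB97M-V/def2-TZVP//B3LYP-D3(BJ)/def2-SVP in the gas phase.

Back to the saddle point, and to the distance between its barriers, counted against the geometries' own level. The dispersion term comes up for its share: at B3LYP-D3(BJ)/def2-SVP, in electronic energy, the D3(BJ) dispersion term lowers the barrier, counted from the separated molecules, by 6.1 kcal/mol. Then the remaining level: going from B3LYP-D3(BJ)/def2-SVP to ωB97M-V/def2-TZVP//B3LYP-D3(BJ)/def2-SVP, in electronic energy in the gas phase, raises the barrier, counted from the separated molecules, by 14.0 kcal/mol.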